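Which bonds have to be made, and which broken, between the labelled atoms of `C[N-:8][N+:9]#[C:7]C(F)(F)F.C[CH:5]=[CH2:2]>>C[N:8]1[N:9]=[C:7](C(F)(F)F)[CH2:2][C@@H:5]1C`?

The step drawn here, read from left to right, is a 1,3-dipolar cycloaddition of a nitrile imine to an alkene.

What does each side hold? On the left stands the nitrile imine, an open chain of C7, N9 and N8, with a triple bond between C7 and N9, a formal positive charge on N9 and a formal negative charge on N8. Beside it stands propene, with its double bond between C5 and C2. On the right stands one neutral molecule with a ring of five atoms: N8, N9, C7, C2 and C5.

Which bonds are new? C7-C2 forms and N8-C5 forms, and these two bonds close the ring.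

Which bonds are gone? No atom leaves its partner, and nothing breaks outright. C7-N9 drops to a double bond, and C2-C5 drops to a single bond.

What sits at these atoms? C7 carries the trifluoromethyl group and N8 a methyl group. C5 carries a methyl group and one hydrogen, and C2 carries two hydrogens. In the ring, C5 is a stereocentre, drawn as a single configuration.

Each reaction energy is taken between the separate, relaxed molecules of the two sides; electronic energies in the gas phase are used throughout; the two levels differ in how the energy is computed, not in the structures: the geometries are those of B3LYP-D3(BJ)/def2-SVP.

This step's reaction energy reads -64.9 kcal/mol at B3LYP/def2-SVP and -71.5 kcal/mol at B3LYP-D3(BJ)/def2-SVP, a shift of -6.6 kcal/mol.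

For this class (323 counted steps), the shift has a median of -7.1 kcal/mol, eight of ten from -9.2 kcal/mol to -5.6 kcal/mol; among those counted, this step lies inside that span.

Given a further step of the class, its reaction energy at B3LYP/def2-SVP less 7.1 kcal/mol stands for the one at B3LYP-D3(BJ)/def2-SVP, give or take 2.1 kcal/mol (how far that span reaches from its median); that margin is on the change of level alone.

This step by the rule: -64.9 kcal/mol less 7.1 kcal/mol comes to -72.0 kcal/mol; the calculation at B3LYP-D3(BJ)/def2-SVP has -71.5 kcal/mol, 0.5 kcal/mol away, inside the margin.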